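`FC(F)(F)c1cccc([C:8]2([C:2](=[O:4])[N-:5][Br:3])CC2)c1`

Let us start with the bonds on the board: C8-N5 has to form, while C8-C2 and N5-Br3 have to break, in the step `FC(F)(F)c1cccc([C:8]2([C:2](=[O:4])[N-:5][Br:3])CC2)c1>>FC(F)(F)c1cccc([C:8]2([N:5]=[C:2]=[O:4])CC2)c1.[Br-:3]`.

As drawn, from left to right, this step is a Hofmann rearrangement of an N-haloamide anion to an isocyanate and a halide ion.

Now we take the drawn structures slowly. The anion `[O:4]=[C:2]([N-:5][Br:3])[C:8]1(c2cccc(C(F)(F)F)c2)CC1` carries a three-membered carbon ring. C8 belongs to this ring, and it also holds C2 and a benzene ring with a trifluoromethyl group. C2 is double-bonded to O4 and single-bonded to N5, and N5 carries the formal negative charge and Br3. On the other side we write `[O:4]=[C:2]=[N:5][C:8]1(c2cccc(C(F)(F)F)c2)CC1`, which has N5 on C8 and C2 between N5 and O4, and next to it the bromide ion `[Br-:3]`. C2-N5 rises to a double bond as drawn. The three-membered ring and the trifluoromethyl group appear on both sides of the arrow. C8 has to exchange its bond to C2 for a bond to N5. N5 is the atom where all of this meets: it gains C8, gives up Br3 and keeps C2.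

Two conventions go on the board. What follows is electronic energy at B3LYP-D3(BJ)/ma-def2-SVP (with p functions on hydrogen) in a conductor-like polarizable continuum model of water, with each barrier counted from the minimum at the reactant end of the path, wherever nothing else is named; the geometries were optimised in that medium too. Also, by bond order is meant the Wiberg bond order in the IAO basis.

As for the course of the step, the path has a single stage. Where does the saddle point lie? The transition state is reached at 35% of the stretch of the path in which the bonds change. We begin with the atoms N5 and C8, where at 35% of the stretch of the path in which the bonds change, the electronic energy at B3LYP-D3(BJ)/ma-def2-SVP (with p functions on hydrogen) in a conductor-like polarizable continuum model of water is 14.4 kcal/mol above the minimum at the reactant end of the path, with C8-N5 at 2.03 Å (bond order 0.28), C8-C2 at 1.69 Å (0.58), N5-Br3 at 2.57 Å (0.32).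

How high is this climb? The calculation gives a barrier of 14.4 kcal/mol above the minimum at the reactant end of the path, in electronic energy at B3LYP-D3(BJ)/ma-def2-SVP (with p functions on hydrogen) in a conductor-like polarizable continuum model of water. Beside it stands a barrier of 18.4 kcal/mol above the minimum at the reactant end of the path, in electronic energy at ωB97M-V/def2-TZVP//B3LYP-D3(BJ)/ma-def2-SVP (with p functions on hydrogen) in a conductor-like polarizable continuum model of water.

How far have the bond changes come at this saddle point? Judged by how far the bond changes have come at the transition state, 42% on average (under 40% early, over 60% late), the transition state is central; the per cent of the stretch says where it lies on the way, which is another measure. Which of the two bonds at N5 has moved further there, N5-Br3 or C8-N5? At the transition state, N5-Br3 is further along than C8-N5. And how do N5-Br3 and C8-C2 stand to each other at that place? At the transition state, C8-C2 is less advanced than N5-Br3.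

Do N5-Br3 and C8-N5 change together or one after the other along the path? Along the path N5-Br3 changes before C8-N5. At which point of the stretch does each bond reach the middle of its change? N5-Br3 reaches half of its change at 29% of the stretch of the path in which the bonds change, C8-C2 reaches half of its change at 43% of that stretch, and C8-N5 reaches half of its change at 50% of that stretch.

We move on along the path to C8 and its bonds to N5 and C2, where at 76% of the stretch of the path in which the bonds change, the electronic energy at B3LYP-D3(BJ)/ma-def2-SVP (with p functions on hydrogen) in a conductor-like polarizable continuum model of water is 17.4 kcal/mol below the minimum at the reactant end of the path, with C8-N5 at 1.54 Å (bond order 0.82), C8-C2 at 2.04 Å (0.09), N5-Br3 at 3.04 Å (0.01).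

The path goes on beyond the point at 76% of that stretch: the energy there is still 24.4 kcal/mol above the minimum at the product end of the path. For the step we have a reaction energy that comes to -41.8 kcal/mol between the minima at the two ends of the path, in electronic energy at B3LYP-D3(BJ)/ma-def2-SVP (with p functions on hydrogen) in a conductor-like polarizable continuum model of water.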